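As drawn in `C[C@@H:8]1[CH:9]=[C:3](OC(F)(F)F)[CH2:1][S:4]1(=O)=O>>C/[CH:8]=[CH:9]\[C:3](OC(F)(F)F)=[CH2:1].O=[S:4]=O`, a methyl group and one hydrogen sit on C8, a trifluoromethoxy group sits on C3, one hydrogen sits on C9, and C1 is a methylene carbon. S4 carries two oxo oxygens and stands between C8 and C1, so the reactant is a cyclic sulfone with a five-membered ring of S4, C8, C9, C3 and C1. The double bond of the ring joins C9 to C3, and C8 is a stereogenic centre. The C8-S4 bond and the C1-S4 bond break in the same step, which opens the ring and releases S4 with its two oxygens as sulfur dioxide. C9-C3 drops to a single bond, while C8-C9 rises to a double bond and C3-C1 rises to a double bond. The organic product is an open-chain diene in which C1 is a methylene end and C8 bears the methyl group on a double bond, drawn with the methyl group and C3 on the same side of C8-C9. 35 reactions that we have computed ourselves make up a card (a summary in numbers, counted over reactions of one class) of this reaction's class: each is, as drawn, a cheletropic loss of sulfur dioxide from a 3-sulfolene to a diene; they all start from a 3-sulfolene with a methyl group on a saturated ring carbon and a group on a double-bond carbon; of each the card counts the path that forms the new stereogenic double bond in the (Z) form. Among the card's reactions the group on the double-bond carbon farther from the methyl group changes; that is all in which they differ as drawn. Energies are electronic energies at ωB97M-V/def2-TZVP//B3LYP-D3(BJ)/def2-SVP in the gas phase; a barrier counts from the minimum at the reactant end of the path. On the card the middle eight tenths of the barriers run from 36.5 kcal/mol to 39.0 kcal/mol, around a median of 37.7 kcal/mol. With each member left out in turn, the median of the others misses its barrier by 0.9 kcal/mol on the mean and comes within two kcal/mol for 94% of them. For this reaction, left out of the count, the card says 37.7 kcal/mol. 36.7 kcal/mol is the barrier from this reaction's own calculation. The range of eight in ten of the card's barriers has this one inside it. 1.0 kcal/mol too high: so the estimate came out, a miss about as large as the card's mean error of 0.9 kcal/mol. The two breaking bonds go by length on the card: the shorter of each reaction with the shorter ones, the longer with the longer; at the saddle point, the shorter breaking bond (C1-S4 here): between 2.16 Å and 2.30 Å in eight of ten of the card's reactions, 2.24 Å by the card's estimate, 2.26 Å in the calculation; the longer breaking bond (C8-S4 here): between 2.42 Å and 2.52 Å in eight of ten of the card's reactions, 2.47 Å by the card's estimate, 2.43 Å in the calculation.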